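On the alkene side of `[CH2:7]=[O+:5][O-:3].C[C:2](c1ccc(F)cc1)=[CH2:1]>>C[C@:2]1(c2ccc(F)cc2)[CH2:7][O:5][O:3][CH2:1]1`, C2 carries a methyl group and a para-fluorophenyl group, while C1 is a bare methylene end with two hydrogens. The alkene's two ends differ: all the substitution is on C2, none on C1. The other molecule, `[CH2:7]=[O+:5][O-:3]`, has a methylene end of its own at C7, double-bonded to O5; O5 bears the formal positive charge and the terminal O3 the formal negative one. As drawn, from left to right, this step is a 1,3-dipolar cycloaddition of a carbonyl oxide to an alkene.

Reading the labels across the arrow, two bonds form: C7-C2 forms between the carbonyl oxide's carbon and the substituted alkene carbon, and O3-C1 forms between the terminal oxygen and the methylene end. O3 has one bond on the left and two on the right, the new partner being C1. Nothing is broken outright in the drawing. Both double bonds give way instead: C7-O5 drops to a single bond, and C2-C1 drops to a single bond. The formal charges on O5 and O3 are gone on the product side, where every atom is drawn neutral. C2 ends up with four carbon neighbours. The product, `CC1(c2ccc(F)cc2)COOC1`, is one molecule, its five-membered ring made of three carbons and two adjacent oxygens.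

Everything here is at B3LYP-D3(BJ)/def2-SVP in the gas phase, the geometries and harmonic frequencies too; for both reaction energies the reactant side's energy is taken off the product side's: a difference between the separate, relaxed molecules of the two sides; in this class two molecules become one; free energies are for ideal gases at 298.15 K, each species at 1 atm. This step's reaction energy: -63.1 kcal/mol in electronic energy, -44.4 kcal/mol in free energy; the correction is +18.7 kcal/mol. Two molecules end as one, so free motion has turned into vibration: the entropy term alone comes to +14.7 kcal/mol; zero-point energy and thermal enthalpy make up the other +4.0 kcal/mol of the correction. Over 22,021 computed steps of every class in which two molecules become one (up to 28 non-hydrogen atoms), around a median of +18.1 kcal/mol, four in five of the corrections lie from +16.1 kcal/mol to +19.7 kcal/mol; for a step whose class is not counted, that gives: electronic reaction energy plus 18.1 kcal/mol, margin 2.0 kcal/mol. The margin is too narrow for some kinds of joining, though, whose correction is only about 15 kcal/mol. In this class by itself 241 steps are counted: a median correction of +17.9 kcal/mol, with four in five from +17.2 kcal/mol to +18.6 kcal/mol; this step lies over that range. For a further step of the class: add 17.9 kcal/mol to its electronic reaction energy to obtain the one in free energy; margin 0.7 kcal/mol, that range's farthest reach from its median; neither margin says how accurate a reaction energy is at this level: each measures the spread of the correction. On this step, by the count of molecules alone, -63.1 kcal/mol plus 18.1 kcal/mol gives -45.0 kcal/mol, 0.6 kcal/mol from the computed -44.4 kcal/mol: inside the count's margin of 2.0 kcal/mol. The class's rule on this step: -63.1 kcal/mol plus 17.9 kcal/mol gives -45.2 kcal/mol, 0.8 kcal/mol from the computed -44.4 kcal/mol, outside the class's margin of 0.7 kcal/mol; here the coarser rule comes nearer.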